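What can be read off the drawing before any energy is asked for? The reactant `c1coc([C:7]2=[CH:9][CH:2]=[CH:6]C[CH2:4]2)c1` is a six-membered carbon ring that carries a furyl group on C7. C7 is joined to C9 on one side and to C4 on the other. C4 bears the hydrogen H4. C6 sits at the other end of the chain that runs through C7, C9 and C2, and an unlabelled methylene group links C6 and C4. In going to `c1coc([C:7]2=[CH:4]C[CH2:6][CH:2]=[CH:9]2)c1`, H4-C4 breaks and H4-C6 forms. C4-C7 rises to a double bond, and C7-C9 drops to a single bond. C9-C2 rises to a double bond, and C2-C6 drops to a single bond. The furyl group stays on C7 throughout.

How high would one put the climb from the drawing alone? The forecaster reasoned that the cost should come from pulling a hydrogen partway off its carbon and bending the diene until that hydrogen could reach both ends. It thought that the furyl group, standing on a carbon that is no terminus of the shift, should help only slightly. For the energy of reaction, the forecaster argued that the furan would extend the diene linearly in the reactant and stand cross-conjugated in the product. The product was therefore expected to lie slightly above the reactant.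

A number needs its convention, and here it is: unless something else is named, an energy here is an electronic energy at ωB97M-V/def2-TZVP on geometries from B3LYP-D3(BJ)/def2-SVP in the gas phase, and a barrier is counted from the reactant at its lowest located minimum. For this saddle point the calculation finds a 45.9 kcal/mol barrier in electronic energy above the reactant at its lowest located minimum at ωB97M-V/def2-TZVP//B3LYP-D3(BJ)/def2-SVP in the gas phase. The blind forecast of 40.0 kcal/mol for the barrier in electronic energy above the reactant at its lowest located minimum at ωB97M-V/def2-TZVP//B3LYP-D3(BJ)/def2-SVP in the gas phase came out 5.9 kcal/mol too low. The two sides of the reaction are separated by a reaction energy in electronic energy between the separate, relaxed molecules of the two sides at ωB97M-V/def2-TZVP//B3LYP-D3(BJ)/def2-SVP in the gas phase that comes to 1.5 kcal/mol. On that difference, the blind forecast of 2.0 kcal/mol for the reaction energy in electronic energy between the separate, relaxed molecules of the two sides at ωB97M-V/def2-TZVP//B3LYP-D3(BJ)/def2-SVP in the gas phase came out 0.5 kcal/mol too high, which counts as a hit.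

What does the same saddle point cost when the geometries stay and the level changes? Side by side, the barrier in electronic energy above the reactant at its lowest located minimum in the gas phase, always with the saddle point and the minima on both sides as optimised at B3LYP-D3(BJ)/def2-SVP, comes to 45.1 kcal/mol at B3LYP-D3(BJ)/def2-SVP, 46.3 kcal/mol at M06-2X/def2-TZVP, 46.2 kcal/mol at ωB97X-D/def2-SVP, 46.8 kcal/mol at ωB97X-D/def2-TZVP and 45.9 kcal/mol at ωB97M-V/def2-TZVP. Against the geometry's own level, in electronic energy in the gas phase, the change from B3LYP-D3(BJ)/def2-SVP to M06-2X/def2-TZVP//B3LYP-D3(BJ)/def2-SVP raises the barrier, counted from the reactant at its lowest located minimum, by 1.2 kcal/mol. Likewise, in electronic energy in the gas phase, the change from B3LYP-D3(BJ)/def2-SVP to ωB97X-D/def2-SVP//B3LYP-D3(BJ)/def2-SVP raises the barrier, counted from the reactant at its lowest located minimum, by 1.1 kcal/mol. With the triple-zeta basis, in electronic energy in the gas phase, the change from B3LYP-D3(BJ)/def2-SVP to ωB97X-D/def2-TZVP//B3LYP-D3(BJ)/def2-SVP raises the barrier, counted from the reactant at its lowest located minimum, by 1.6 kcal/mol.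

What does a surrounding medium do? Going from the gas phase to a conductor-like polarizable continuum model of toluene at B3LYP-D3(BJ)/def2-SVP, in electronic energy, moves the barrier, counted from the reactant at its lowest located minimum, by 0.1 kcal/mol, which counts as about the same. Going from the gas phase to a conductor-like polarizable continuum model of acetonitrile at B3LYP-D3(BJ)/def2-SVP, in electronic energy, moves the barrier, counted from the reactant at its lowest located minimum, by 0.1 kcal/mol, which counts as about the same.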